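The reactant `C[Si:6](C)(C)[N:7]1C[C@H](C=O)[C:3]1=[O:4]` carries a trimethylsilyl group on N7. That same nitrogen is bonded to C3, the carbon that holds O4 as a carbonyl oxygen. The ring carbon next to C3 bears a formyl group. The ring is four-membered, and it is still four-membered on the product side.

The reaction as drawn is `C[Si:6](C)(C)[N:7]1C[C@H](C=O)[C:3]1=[O:4]>>C[Si:6](C)(C)[O:4][C:3]1=[N:7]C[C@@H]1C=O`. As drawn, from left to right, this step is a 1,3-shift of a silyl group from nitrogen to oxygen. Si6-O4 forms and Si6-N7 breaks. N7-C3 rises to a double bond and C3-O4 drops to a single bond, as the drawn product shows.

How high is the saddle point between these two structures? And what becomes of that height when the kind of energy quoted for it is changed?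

Throughout, energies are given in electronic energy at ωB97M-V/def2-TZVP//B3LYP-D3(BJ)/def2-SVP in the gas phase, unless something else is named, and a barrier is counted from the reactant at its lowest located minimum. The bare electronic energy is the place to start, and for this step the calculation finds a 36.8 kcal/mol barrier in electronic energy above the reactant at its lowest located minimum at ωB97M-V/def2-TZVP//B3LYP-D3(BJ)/def2-SVP in the gas phase.

What becomes of that figure once the vibrations of the molecule enter? With the zero-point term, the step shows a 36.2 kcal/mol barrier in electronic energy with zero-point energy above the reactant at its lowest located minimum at ωB97M-V/def2-TZVP//B3LYP-D3(BJ)/def2-SVP in the gas phase. Going from electronic energy to electronic energy with zero-point energy at B3LYP-D3(BJ)/def2-SVP in the gas phase moves the barrier, counted from the reactant at its lowest located minimum, by 0.6 kcal/mol, which counts as about the same.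

Where does enthalpy place the same saddle point? Here the step has a 35.8 kcal/mol barrier in enthalpy above the reactant at its lowest located minimum at ωB97M-V/def2-TZVP//B3LYP-D3(BJ)/def2-SVP in the gas phase. Going from electronic energy to enthalpy at B3LYP-D3(BJ)/def2-SVP in the gas phase moves the barrier, counted from the reactant at its lowest located minimum, by 1.0 kcal/mol, which counts as about the same.

And free energy, with every mode treated as harmonic? The computed value is a 37.5 kcal/mol barrier in free energy (harmonic, 1 atm) above the reactant at its lowest located minimum at ωB97M-V/def2-TZVP//B3LYP-D3(BJ)/def2-SVP in the gas phase. Going from electronic energy to free energy (harmonic, 1 atm) at B3LYP-D3(BJ)/def2-SVP in the gas phase moves the barrier, counted from the reactant at its lowest located minimum, by 0.7 kcal/mol, which counts as about the same.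

What does the treatment of the low modes do to that free energy? The calculation now arrives at a 37.0 kcal/mol barrier in free energy (low modes after Grimme, 1 atm) above the reactant at its lowest located minimum at ωB97M-V/def2-TZVP//B3LYP-D3(BJ)/def2-SVP in the gas phase. Going from electronic energy to free energy (low modes after Grimme, 1 atm) at B3LYP-D3(BJ)/def2-SVP in the gas phase moves the barrier, counted from the reactant at its lowest located minimum, by 0.2 kcal/mol, which counts as about the same.

One choice remains open on this list: the standard state. The standard state of a free energy for a dissolved species is the fixed reference concentration at which that species is counted. On that footing the harmonic treatment yields a 37.5 kcal/mol barrier in free energy (harmonic, 1 M) above the reactant at its lowest located minimum at ωB97M-V/def2-TZVP//B3LYP-D3(BJ)/def2-SVP in the gas phase. The treatment of the low modes after Grimme yields a 37.0 kcal/mol barrier in free energy (low modes after Grimme, 1 M) above the reactant at its lowest located minimum at ωB97M-V/def2-TZVP//B3LYP-D3(BJ)/def2-SVP in the gas phase.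

Where does the step lead, once the silyl group sits on O4? The path ends with a reaction energy of 13.8 kcal/mol in electronic energy between the minima at the two ends of the path at B3LYP-D3(BJ)/def2-SVP in the gas phase. It also has a reaction energy of 9.4 kcal/mol in electronic energy between the minima at the two ends of the path at ωB97M-V/def2-TZVP//B3LYP-D3(BJ)/def2-SVP in the gas phase.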